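`N[c:5]1o[cH:6][cH:8][c:1]1N`

Question: what does replacing the hydrogen on C8 by a methyl group do to the barrier of the ring closure that joins C5 and C6 across a diaminofuran?

Start with the structures as drawn. The hydrogen member goes as `N[c:5]1o[cH:6][cH:8][c:1]1N>>N[C:5]12O[CH:6]1[CH:8]=[C:1]2N`, the methyl member as `C[c:8]1[cH:6]o[c:5](N)[c:1]1N>>C[C:8]1=[C:1](N)[C@:5]2(N)O[C@@H:6]21`. In both reactants a five-membered ring holds the oxygen atom between C5 and C6. C5 bears an amino group, C1 beside it bears the other amino group, and C6 bears a hydrogen. C8 lies between C1 and C6. The new bond C5-C6 forms across the ring. In the drawn product the oxygen atom, C5 and C6 make up a three-membered ring, while C5, C6, C8 and C1 make up a four-membered ring with a double bond drawn from C1 to C8. The varied group stands on C8. That atom is directly joined to C6, one end of the new bond, and takes no part in the new bond itself.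

The forecaster reasoned that a group on C8 would act only at one remove. It reasoned that C8 should become one end of the product's double bond, and that an alkyl group there should stabilise that double bond. The forecaster thought that this stabilisation would be partly present already at the transition state. It reasoned further that the methyl group would feed some electron density into the ring and should thereby lift the reactant relative to the product. The forecaster expected the methyl member to have the lower barrier, with only a small gap between the two.

For the energies, what follows is electronic energy at ωB97M-V/def2-TZVP on geometries from B3LYP-D3(BJ)/def2-SVP in the gas phase wherever nothing else is named, with each barrier counted from the minimum at the reactant end of the path. On the order of the two barriers, the blind forecast that the methyl member would have the lower barrier holds: the barrier in electronic energy above the minimum at the reactant end of the path at ωB97M-V/def2-TZVP//B3LYP-D3(BJ)/def2-SVP in the gas phase for the hydrogen member, 88.7 kcal/mol, is higher than that for the methyl member, 86.4 kcal/mol. The calculation sets the two members side by side: the barrier in electronic energy above the minimum at the reactant end of the path at ωB97M-V/def2-TZVP//B3LYP-D3(BJ)/def2-SVP in the gas phase of the methyl member lies 2.3 kcal/mol below that of the hydrogen member. As to the size of that gap, the blind forecast of 1.0 kcal/mol for the gap by which the methyl member would lie below the other, both barriers taken in electronic energy above the minimum at the reactant end of the path at ωB97M-V/def2-TZVP//B3LYP-D3(BJ)/def2-SVP in the gas phase, came out 1.3 kcal/mol too small, which counts as a hit.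

Now the two transition states. For what is said of atoms and bonds, charges are IAO charges and bond orders are Wiberg bond orders in the IAO basis, at B3LYP-D3(BJ)/def2-SVP. The bond to ask about is C5-C6, with the two carbon atoms at its ends: the two members are about the same in the C5-C6 distance, the charge on C5 and the charge on C6, all at the transition state. On the position along the path, the transition state is early in both members. Where the step ends comes next: the reaction energy in electronic energy between the minima at the two ends of the path at ωB97M-V/def2-TZVP//B3LYP-D3(BJ)/def2-SVP in the gas phase for the hydrogen member, 57.2 kcal/mol, and that for the methyl member, 57.4 kcal/mol, are about the same.

The geometry's own level remains. There the optimised structures give a barrier of 89.8 kcal/mol in electronic energy above the minimum at the reactant end of the path at B3LYP-D3(BJ)/def2-SVP in the gas phase for the hydrogen member. The counterpart is a barrier of 87.9 kcal/mol in electronic energy above the minimum at the reactant end of the path at B3LYP-D3(BJ)/def2-SVP in the gas phase for the methyl member.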